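Which bonds have to be made in `[CH:8]#[N+:1][CH2-:6].CC(=O)N[C:5](C)=[CH2:4]>>CC(=O)N[C@@:5]1(C)[CH:8]=[N:1][CH2:6][CH2:4]1`? You need two, C8-C5 and C6-C4, and no bond has to break outright. As drawn, from left to right, this step is a 1,3-dipolar cycloaddition of a nitrile ylide to an alkene.

Take the ylide, `[CH:8]#[N+:1][CH2-:6]`. What sits at its three atoms? C8 carries one hydrogen and a triple bond to N1, N1 carries the positive formal charge, and C6 is a methylene end with the negative formal charge. Now the alkene, `CC(=O)N[C:5](C)=[CH2:4]`. What do you see at its two carbons? C4 is a methylene end, while C5 bears a methyl group and the nitrogen of an acetamide group. As the two new bonds form, C5-C4 drops to a single bond.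

And what do you get? The product is `CC(=O)N[C@@:5]1(C)[CH:8]=[N:1][CH2:6][CH2:4]1`, with a new five-membered ring made up of C5, C8, N1, C6 and C4. C8 now bears a double bond to N1, the formal charges are gone, and C5 is a stereocentre holding its methyl group, its amide nitrogen and two ring carbons.

Barriers from the separated molecules, in electronic energy, in the gas phase, on geometries optimised at B3LYP-D3(BJ)/def2-SVP. The barrier of this step: 6.9 kcal/mol at B3LYP-D3(BJ)/def2-SVP; 8.3 kcal/mol at B3LYP-D3(BJ)/def2-TZVP; the move, +1.4 kcal/mol. Among the 105 steps of its class computed alike the median move is +1.8 kcal/mol; between +1.4 kcal/mol and +2.2 kcal/mol lie eight of ten: this step lies at the lower edge of that span. Take the barrier at B3LYP-D3(BJ)/def2-SVP of a next step computed alike and add the median of its class; the barrier at B3LYP-D3(BJ)/def2-TZVP should lie within 0.4 kcal/mol of that: the sum lay that near in eight of ten or more of the steps counted. Taken as it is, this step's barrier at B3LYP-D3(BJ)/def2-SVP misses the one at B3LYP-D3(BJ)/def2-TZVP by 1.4 kcal/mol; with the median added the sum reads 8.7 kcal/mol and misses by 0.4 kcal/mol: within the allowance. This step belongs to the 105 steps counted.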